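`C([NH:1]C(=O)[CH2:5][N:8]([CH3:7])[C:4](=[O:6])[c:2]1c2ccccc2cc[cH:3]1)c1cccnc1`

Both sides of this step hold the same atoms and the same bonds: a naphthyl ring on carbonyl carbon C4, methyl C7 and methylene C5 on N8, and beyond C5 a secondary amide whose nitrogen carries H1 and a pyridylmethyl group. We put it on the board: `C([NH:1]C(=O)[CH2:5][N:8]([CH3:7])[C:4](=[O:6])[c:2]1c2ccccc2cc[cH:3]1)c1cccnc1`. The moving part is C4-N8. The step is a rotation about the carbon-nitrogen bond of a tertiary amide. The side of O6 is held by C5 in the starting form and by C7 in the final form. The origin of energies and geometries is a neural network potential named OrbMol v2. Before we read its output, we retell the forecast made ahead of it.

The forecaster saw a note on the starting form, the drawing and the kind of step, and no number. The forecaster reasoned that turning about C4-N8 had to break the overlap between the nitrogen lone pair and the carbonyl, at the usual cost for a plain tertiary amide in the gas phase. The naphthyl ring, pushed out of the carbonyl plane by its peri hydrogen and by C3, seemed to donate little, though its bulk crowded the starting form and eased somewhat at the saddle, which trimmed the barrier a little. The electron-withdrawing carbamoylmethyl group made N8 a weaker donor and trimmed it a little further. Against those reductions the forecaster set H1, which could reach back to O6 and make the starting form unusually stable, a contact lost or weakened at the saddle even if H1 partly reattached to the now pyramidal N8 lone pair, and the commitment therefore fell inside the plain amide range. In the end geometry C5 sat beside the naphthyl ring, the contact to O6 was gone and only a weak touch on the ring's pi cloud remained, which placed the end somewhat above the start. At the saddle the axis was to lose its double-bond character and stretch.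

Now we turn to the calculation. The scale is gas-phase electronic energy, from the starting minimum. We read off a 21.0 kcal/mol barrier. The barrier is that of one starting conformer. Counted from the start, the final form is 3.6 kcal/mol higher. That leaves a return barrier of 17.4 kcal/mol. For the barrier the guess was 16.5 kcal/mol, 4.5 kcal/mol too low. The guess of 3.0 kcal/mol for end minus start lay 0.6 kcal/mol too low.

We start the geometry at the axis itself. C4-N8 goes from 1.36 Å in the starting form to 1.45 Å at the top of the barrier and to 1.37 Å in the final form. The guess of 1.45 Å for the axis at the transition state met the computed value. C4-O6 is 1.21 Å at the top of the barrier, against 1.23 Å in the starting form and 1.22 Å in the final form. Then we walk out along the chain from C5. At the top of the barrier H1···O6 is 3.0 Å; it is 2.0 Å in the starting form and 4.0 Å in the final form. We count the angles around the nitrogen. The sum of the three bond angles at N8 is 359° in the starting form, about 335° at the top of the barrier and 357° in the final form. We take the torsions in turn. At the top of the barrier the torsion angle O6-C4-N8-C7 comes to 68°; it is about 165° in the starting form and about 0° in the final form. In the starting form the torsion angle O6-C4-N8-C5 is about -5°, at the top of the barrier -59°, in the final form about -160°. At the top of the barrier C5 and C7 straddle the carbonyl plane and lean toward O6. Now the ring on C4. At the top of the barrier the departure from flat about C4-C2 comes to about 10°; it is about 65° in the starting form and about 65° in the final form, and a turn about C4-C2 comes with the motion. At the top of the barrier C4-C2 measures 1.49 Å; it is 1.50 Å in the starting form and 1.50 Å in the final form. OrbMol v2 approximates ωB97M-V with def2-TZVPD. We close the board with the path itself. Only one of the two paths over the top was computed.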